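Let us start with what is drawn. The reactant `CC1(C)[CH:5]=[CH:2][C:8](C)=[CH:7]1` is a five-membered ring. One ring carbon carries two methyl groups and sits between C5 and C7. C8 carries a methyl group of its own and is bonded to both C7 and C2. C5, C2 and C7 each carry one hydrogen. As drawn, C5-C2 is a double bond, C8-C7 is a double bond, and C8-C2 is the single bond between them.

Now the product, `CC1(C)[CH:5]2[CH:2]=[C:8](C)[CH:7]12`. C7-C5 forms, and it joins the two neighbours of the dimethyl-bearing carbon, so those three carbons make a three-membered ring. C8-C7 drops to a single bond. C5-C2 drops to a single bond. C8-C2 rises to a double bond, and it now sits in a four-membered ring that shares the C7-C5 edge with the small ring.

What would one expect from these drawings alone? The forecaster reasoned that the two fused small rings should put the product high above the reactant. It reasoned that the transition state should therefore look like the product, that is, late. The forecaster thought that the tether through the dimethyl-bearing carbon would force the disfavoured mode of closure, so that the barrier should carry this cost on top of the energy of the product. The forecaster expected the one new bond to close in one stage, with no intermediate on the way.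

Now we walk the path, and we need two conventions on the board. For energies: unless something else is named, an energy here is an electronic energy at B3LYP-D3(BJ)/def2-SVP in the gas phase, and a barrier is counted from the minimum at the reactant end of the path. For bonding: by bond order is meant the Wiberg bond order in the IAO basis, by charge the IAO charge.

The thing to watch is the gap between C7 and C5 across the dimethyl-bearing carbon. Where do the atoms stand at the start of the stretch? In the calculation, at 1% of the stretch of the path in which the bonds change the electronic energy at B3LYP-D3(BJ)/def2-SVP in the gas phase is 87.5 kcal/mol above the minimum at the reactant end of the path, with C7-C5 at 2.00 Å (bond order 0.16).

Where is the top? The transition state comes at 16% of the stretch of the path in which the bonds change. On its position, then: the blind forecast that the transition state would be late does not hold: judged by how far the bond changes have come, the transition state is early.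

The height of that top comes out as an 88.9 kcal/mol barrier in electronic energy above the minimum at the reactant end of the path at B3LYP-D3(BJ)/def2-SVP in the gas phase. A single point on the same geometry gives an 87.2 kcal/mol barrier in electronic energy above the minimum at the reactant end of the path at ωB97M-V/def2-TZVP//B3LYP-D3(BJ)/def2-SVP in the gas phase. The blind forecast of 52.0 kcal/mol for the barrier in electronic energy above the minimum at the reactant end of the path at B3LYP-D3(BJ)/def2-SVP in the gas phase came out 36.9 kcal/mol too low.

We go on past the top and keep our eyes on the same pair of carbons. How far along is the new bond by the middle of the stretch? The computed path shows that at 51% of the stretch of the path in which the bonds change the electronic energy at B3LYP-D3(BJ)/def2-SVP in the gas phase is 82.0 kcal/mol above the minimum at the reactant end of the path, with C7-C5 at 1.76 Å (bond order 0.68).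

That leaves the shape of the path as a whole, where the blind forecast that the path would run in one stage holds: along the path the bonds change in one stage.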